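The bonds to be made and broken are read from `C[C:1]1=[C:9](c2ccc([N+](=O)[O-])cc2)[CH2:6][CH:3]=[CH:8][CH2:10]1>>C[c:1]1[c:9](-c2ccc([N+](=O)[O-])cc2)[cH:6][cH:3][cH:8][cH:10]1.[H][H]`: H6-H10 forms; H6-C6 and C10-H10 break.

The step drawn here, read from left to right, is a loss of dihydrogen from a cyclohexa-1,4-diene to an arene.

What is the molecule on the left? It is a six-membered carbon ring with two double bonds, C9-C1 and C8-C3, set apart by the methylene carbons C6 and C10. C1 carries a methyl group. C9 carries a phenyl ring with a nitro group para to the bond that joins that ring to C9. C3 and C8 each bear one hydrogen.

Where do the departing hydrogens stand? H6 is one of the two hydrogens on C6, and H10 is one of the two on C10. C6 and C10 lie opposite each other in the ring, so the two atoms of the new H6-H10 bond come from opposite ring positions.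

What stands on the right? One product is the arene, a benzene ring in which C6 and C10 each bear one hydrogen and the methyl and nitrophenyl groups stand on neighbouring ring carbons. The other product is dihydrogen.

How do the ring bonds differ between the two sides? C6-C9, C6-C3, C1-C10 and C10-C8 are drawn single in the diene and gain double-bond character in the arene. C9-C1 and C8-C3 are drawn double in the diene, and in the arene they are drawn alike with those.

The geometries are those optimised in the gas phase, and a solvent model enters by single-point energies on them; the level is B3LYP-D3(BJ)/def2-SVP throughout, and the kind of energy is electronic; as its zero a barrier has the reactant at its lowest located minimum. From the gas phase to a conductor-like polarizable continuum model of acetonitrile this step's barrier goes from 45.6 kcal/mol to 45.2 kcal/mol; that makes a shift of -0.4 kcal/mol. Across the 117 steps counted in this class, this change of medium moves the barrier by -0.3 kcal/mol in the median; -0.5 kcal/mol to -0.1 kcal/mol covers eight of ten steps; this step, itself counted, lies within that span. If a further step of this class is in question, take 0.3 kcal/mol off the value in the gas phase, and the result estimates that step's barrier in the conductor-like model of acetonitrile, the margin being 0.2 kcal/mol, the farthest that the span runs from its median; the margin is as wide as the shift scatters in the class and says nothing of a model's accuracy; more than half of the median shift is margin here (0.2 kcal/mol of 0.3 kcal/mol): the direction carries to a further step, the size much less so. This step's barrier by the rule is 45.6 kcal/mol less 0.3 kcal/mol, which is 45.3 kcal/mol; the calculation in the conductor-like model of acetonitrile gives 45.2 kcal/mol; the two lie 0.1 kcal/mol apart, inside the margin; had nothing been taken off, 0.4 kcal/mol would lie between the two.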